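The bonds to be made and broken are read from the reaction as drawn: `CC[C:2](CC)=[C:9]=O.FC(F)(F)[C:3]#[CH:4]>>CC[C:2]1(CC)[C:9](=O)[C:3](C(F)(F)F)=[CH:4]1`. As drawn, from left to right, this step is a [2+2] cycloaddition of a ketene with an alkyne to a cyclobutenone. Two bonds form, C2-C4 and C9-C3, and the drawing shows none that breaks. In the ketene, C2 carries two ethyl groups and a double bond to C9, and C9 carries a double bond to oxygen. In the alkyne, C3 carries the trifluoromethyl group, C4 carries a hydrogen, and a triple bond joins the two. C2-C4 links the ethyl-bearing carbon of the ketene to the hydrogen-bearing end of the alkyne. C9-C3 links the carbonyl carbon to the carbon bearing the trifluoromethyl group. C2-C9 drops to a single bond. C3-C4 stands as a double bond in the product. The product has a four-membered ring of C2, C9, C3 and C4, with the carbonyl at C9 between C2 and C3. The zero of every barrier is the separated molecules; the geometries are those optimised in the gas phase, and a solvent model enters by single-point energies on them; one level serves throughout, B3LYP-D3(BJ)/def2-SVP, and the energies are electronic. This step's barrier is 23.3 kcal/mol in the gas phase and 21.4 kcal/mol in a conductor-like polarizable continuum model of acetonitrile: a change of -1.9 kcal/mol. In the class as counted, 80 steps, the median shift of the barrier is -1.7 kcal/mol; eight of ten lie between -3.2 kcal/mol and -0.4 kcal/mol; this step belongs to those counted and lies within that span. Turning to a further step of this class, the class's rule gives that step's barrier in the conductor-like model of acetonitrile as the one in the gas phase less 1.7 kcal/mol, the margin being 1.5 kcal/mol (so far does the span reach from its median); what the margin covers is the shift's spread among the counted steps, not a model's error; the margin of this class is larger than half of its median shift (1.5 kcal/mol against 1.7 kcal/mol): in eight of ten counted steps the barrier shifts the same way, by -3.2 kcal/mol at one end and -0.4 kcal/mol at the other. On the present step 23.3 kcal/mol less 1.7 kcal/mol comes out at 21.6 kcal/mol, and the calculation in the conductor-like model of acetonitrile has 21.4 kcal/mol; the two lie 0.2 kcal/mol apart, inside the margin; the barrier in the gas phase, left as it is, lies 1.9 kcal/mol from the value computed in the conductor-like model of acetonitrile. B3LYP-D3(BJ)/def2-SVP puts this step's gas-phase barrier too low: on the same geometries ωB97M-V/def2-TZVP gives 32.0 kcal/mol.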